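Notes to self on this step: `Brc1ccc(N2[CH2:1][CH:8]=[CH:6][CH2:5]2)cc1>>Brc1ccc(-n2[cH:1][cH:8][cH:6][cH:5]2)cc1.[H][H]`.

The forecaster pictured one concerted move, with the two hydrogens on the saturated ring carbons leaving together and no intermediate on the way. As drawn, from left to right, this step is a loss of dihydrogen from a five-membered ring (a 1,4-elimination across the ring). Reading the drawing: the ring holds five atoms, the nitrogen and four carbons, and the nitrogen also carries the para-bromophenyl group. C1 and C5 flank the nitrogen and each gives up one hydrogen, H1 from C1 and H5 from C5. C8 and C6 sit between them, joined by the ring's drawn double bond. H1-C1 and C5-H5 break and H1-H5 forms. C1-C8 and C6-C5 gain double-bond character, and C8-C6 drops to a single bond.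

The forecaster reasoned that the bromophenyl group would be a spectator and should hardly move the barrier. It thought nitrogen would donate into the forming ring and should ease the transition state slightly. The main cost was expected to lie in stretching two strong carbon-hydrogen bonds at once, before the bond between the hydrogens would be well formed. The forecaster expected both carbon-hydrogen bonds to be clearly stretched at the transition state. It expected the distance between the hydrogens to stay clearly above that of the finished molecule. The forecaster concluded that the bonds would be partway through their change and that the ring would be only partly converted, so the transition state should be central.

Now the calculation. Unless something else is named, an energy here is an electronic energy at B3LYP-D3(BJ)/def2-TZVP on geometries from B3LYP-D3(BJ)/def2-SVP in the gas phase and a barrier is counted from the reactant at its lowest located minimum. How high is the climb? The calculation arrives at a 54.5 kcal/mol barrier above the reactant at its lowest located minimum, in electronic energy at B3LYP-D3(BJ)/def2-TZVP//B3LYP-D3(BJ)/def2-SVP in the gas phase. The blind forecast of 40.0 kcal/mol for the barrier in electronic energy above the reactant at its lowest located minimum at B3LYP-D3(BJ)/def2-TZVP//B3LYP-D3(BJ)/def2-SVP in the gas phase was 14.5 kcal/mol too low.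

On to the geometry, beginning with the bond between the two hydrogens, where the optimised structure shows H1-H5 measuring 1.11 Å at the transition state. The forecast of 1.02 Å for H1-H5 was 0.09 Å too short, which counts as a hit. Dihydrogen itself comes with H1-H5 measuring 0.76 Å at the product end of the path. Over on the carbon side, the path starts with H1-C1 measuring 1.11 Å at the reactant end of the path and arrives at H1-C1 measuring 1.49 Å at the transition state. The forecast of 1.48 Å for H1-C1 was 0.01 Å too short, which counts as a hit. The second carbon-hydrogen bond opens with C5-H5 measuring 1.11 Å at the reactant end of the path. H1-C1 at the transition state, 1.49 Å, and C5-H5, 1.50 Å, are about the same.

The bond orders are of Wiberg's kind, in the IAO basis and the charges are IAO charges, at B3LYP-D3(BJ)/def2-SVP. In those terms, the three bonds that form or break come to a bond order of 0.39 for H1-H5 at the transition state, a bond order of 0.49 for H1-C1 and a bond order of 0.48 for C5-H5. Around the ring, the computed values are a bond order of 1.21 for C1-C8, a bond order of 1.22 for C6-C5 and a bond order of 1.67 for C8-C6.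

Charges next, each atom beside itself. One leaving hydrogen runs from a charge of 0.12 e on H1 at the reactant end of the path to a charge of -0.01 e on H1 at the transition state. The other runs from a charge of 0.12 e on H5 at the reactant end of the path to a charge of -0.01 e on H5 at the transition state. The carbon holding H1 goes from a charge of -0.13 e on C1 at the reactant end of the path to a charge of -0.08 e on C1 at the transition state. The carbon holding H5 goes from a charge of -0.13 e on C5 at the reactant end of the path to a charge of -0.09 e on C5 at the transition state.

How far along are the bonds at the top of the climb? The path has a single stage. Along the path C5-H5 and H1-C1 change together, and along the path C5-H5 and H1-H5 change together. In numbers, H1-C1 has made 47% of its change in bond order at the transition state, and C5-H5 has made 48% of its change in bond order. At the transition state, C5-H5 and H1-C1 are about equally far along. For the forming bond, H1-H5 has made 39% of its change in bond order at the transition state. The three forming and breaking bonds have made 45% of their change in bond order on average. The blind forecast that the transition state would be central holds: this is a central transition state.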